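Which bonds have to be made and broken in `FC(F)(F)c1ccc([C:5]#[N+:7][N-:9][C:6](c2ccccc2)=[O:8])cc1>>FC(F)(F)c1ccc(-[c:5]2[o:8][c:6](-c3ccccc3)[n:9][n:7]2)cc1`, and what barrier does the step have?

As drawn, from left to right, this step is a ring closure of an N-acyl nitrile imine to a 1,3,4-oxadiazole.

C5-O8 is the one bond to be made, and no bond is broken outright; C5-N7, C6-O8 and N9-C6 change order in the same step. The reactant is an open chain of five atoms, joined in the sequence C5, N7, N9, C6, O8. C5 has two neighbours: N7, to which it is drawn with a triple bond, and an aryl ring. That ring is a benzene ring with the trifluoromethyl group para to C5. N7 carries a formal positive charge and is joined by a single bond to N9, which carries a formal negative charge. N9 is bonded to C6, the carbon of a carbonyl group. C6 bears an unsubstituted phenyl ring and is drawn with a double bond to O8. O8 and C5 are the two ends of the chain, so joining them closes a ring.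

In the product, the new C5-O8 bond completes a five-membered ring of C5, O8, C6, N9 and N7, and neither formal charge remains. Written with alternating bonds, this ring has C6-O8 as a single bond, with C5-N7 and N9-C6 as double bonds. C5 bears the trifluoromethyl-substituted aryl ring and C6 bears the phenyl ring. No bond of either benzene ring changes.

The geometries come from B3LYP-D3(BJ)/def2-SVP; the barriers, electronic energies in the gas phase, count from the reactant at its lowest located minimum.

This step's barrier reads 8.1 kcal/mol at M06-2X/def2-TZVP and 4.9 kcal/mol at ωB97M-V/def2-TZVP, a move by -3.2 kcal/mol.

For that change the class's median is -3.3 kcal/mol over 44 steps computed alike; eight of ten lie between -3.6 kcal/mol and -3.2 kcal/mol; this step lies at the upper edge of that span.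

A next step of this class computed alike: its barrier at M06-2X/def2-TZVP plus the class's median, give or take 0.3 kcal/mol, is what to expect at ωB97M-V/def2-TZVP: it held in eight of ten or more of these steps.

For this step too the sum came within the allowance: 4.8 kcal/mol, 0.1 kcal/mol from its barrier at ωB97M-V/def2-TZVP.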